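Read as drawn, the reactant `NC1C(=O)[O:5][C:7]([CH2:1]O)=[CH:9]1` is a five-membered lactone ring. The ring oxygen O5 is bonded to C7, and C7 carries the hydroxymethyl carbon C1 and is joined to C9 by the ring double bond. C9 bears one hydrogen and is linked onward to the ring carbon that holds the amino group, which in turn sits next to the lactone carbonyl carbon. In the product `NC1C(=O)[O+:5]=[C-:7][CH:9]1[CH2:1]O` the hydroxymethyl group stands on C9, and C7 is left with two neighbours only, O5 and C9, and is drawn with a formal negative charge against a positive one on O5. Two bonds are therefore made and unmade as drawn: C1-C9 forms and C1-C7 breaks. The three atoms C1, C7 and C9 make up the three-membered ring of the transition state.

From the structures alone, the forecaster reasoned that a product with a two-coordinate carbon should lie high above the closed-shell lactone. It reasoned that the return shift would cost almost nothing, so the forward barrier was expected to stand only a little above the reaction energy. The forecaster inferred from this that the transition state should be late. The forecaster argued that C1-C7 would have to stretch considerably before overlap of C1 with C9 could develop, so that C1-C7 would change before C1-C9. The forecaster pictured no intermediate and no second event, and it expected the path to run in one stage.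

Two conventions are needed for following the path. On energies, unless something else is named, an energy here is an electronic energy at B3LYP-D3(BJ)/def2-SVP in the gas phase, and a barrier is counted from the minimum at the reactant end of the path. On the electronic description, the charges are IAO charges and the bond orders are of Wiberg's kind, in the IAO basis.

The place to look at the start is the migrating carbon C1 and its distances to the two ring carbons. In the calculation, 2% into the stretch of the path in which the bonds change, the electronic energy at B3LYP-D3(BJ)/def2-SVP in the gas phase stands at 48.6 kcal/mol above the minimum at the reactant end of the path; C1-C9 is 2.27 Å long (bond order 0.04), C1-C7 is 1.57 Å long (0.93).

The top of the profile comes next. The calculation gives a barrier in electronic energy above the minimum at the reactant end of the path at B3LYP-D3(BJ)/def2-SVP in the gas phase that comes to 75.7 kcal/mol. A single-point refinement on the same geometries gives a barrier in electronic energy above the minimum at the reactant end of the path at ωB97M-V/def2-TZVP//B3LYP-D3(BJ)/def2-SVP in the gas phase that comes to 73.0 kcal/mol. On the height of the barrier: the blind forecast of 65.0 kcal/mol for the barrier in electronic energy above the minimum at the reactant end of the path at B3LYP-D3(BJ)/def2-SVP in the gas phase was 10.7 kcal/mol too low.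

Where along the bond changes does this maximum lie? According to the calculation, the transition state comes at 43% of the stretch of the path in which the bonds change. On the position of the transition state: the blind forecast that the transition state would be late does not hold: judged by how far the bond changes have come, the transition state is central.

How do the two bonds of C1 stand relative to one another? The calculation finds that C1-C7 is half changed at 41% of the stretch of the path in which the bonds change, and that C1-C9 is half changed at 45% of that stretch. On the sequence: the blind forecast that C1-C7 would change before C1-C9 along the path stays open: the calculation does not settle it.

Beyond the maximum, the same two distances of C1 remain the thing to watch, now on the product side. In the calculation, 75% into the stretch of the path in which the bonds change, the electronic energy at B3LYP-D3(BJ)/def2-SVP in the gas phase stands at 62.7 kcal/mol above the minimum at the reactant end of the path; C1-C9 is 1.66 Å long (bond order 0.83), C1-C7 is 2.14 Å long (0.13). This energy is already well below the maximum, so at this level the return shift costs more than the forecaster expected.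

What remains is the shape of the profile as a whole. On the number of stages: the blind forecast that the path would run in one stage holds: the path runs in one stage.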